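`COC[C:8]1=[CH:2][C:1](=O)[C@@H:7]1C#N`

A cyano group stands on C7, a methoxymethyl group on C8 and the ketone oxygen on C1 in the step drawn as `COC[C:8]1=[CH:2][C:1](=O)[C@@H:7]1C#N>>COC/[C:8]([CH:2]=[C:1]=O)=[CH:7]/C#N`. The step drawn here, read from left to right, is an electrocyclic ring opening of a cyclobutenone to a vinylketene. The reactant `COC[C:8]1=[CH:2][C:1](=O)[C@@H:7]1C#N` is a four-membered ring of C1, C2, C8 and C7. In it C1 is the carbonyl carbon, bonded to C2 and to C7. C2 bears one hydrogen and is joined to C8 by the double bond of the ring. C7 is the saturated stereocentre of the ring, with one hydrogen, and is bonded to C1 and to C8. The bond that breaks is C1-C7, the single bond between the carbonyl carbon and the carbon bearing the cyano group, and the ring opens there. C2-C8 drops to a single bond. C1-C2 rises to a double bond, and C8-C7 rises to a double bond. In the product `COC/[C:8]([CH:2]=[C:1]=O)=[CH:7]/C#N`, C1 is the ketene carbon, double-bonded to C2 and to its oxygen, and C7 is an alkene carbon with one hydrogen and the cyano group, drawn trans to the methoxymethyl group across C8-C7. The geometries come from B3LYP-D3(BJ)/def2-SVP; the barriers, electronic energies in the gas phase, count from the minimum at the reactant end of the path. From M06-2X/def2-TZVP to ωB97M-V/def2-TZVP this step's barrier goes from 22.9 kcal/mol to 23.5 kcal/mol: by +0.6 kcal/mol. Eight of ten of the 96 steps of its class computed alike show a move between +0.6 kcal/mol and +1.5 kcal/mol, with a median of +0.9 kcal/mol: this step lies at the lower edge of that span. The barrier at M06-2X/def2-TZVP with the class's median added came within 0.6 kcal/mol of the barrier at ωB97M-V/def2-TZVP in eight of ten or more of these steps: allow for as much on a next step of the class. This step itself: 22.9 kcal/mol at M06-2X/def2-TZVP against 23.5 kcal/mol at ωB97M-V/def2-TZVP, 0.6 kcal/mol apart; with the median added 23.8 kcal/mol, 0.3 kcal/mol apart: within the allowance. This step belongs to the 96 steps counted.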